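`CS[B:6](SC)[CH2:2][C:8](C)=[O:4]`

Start with the boron. B6 carries two methylthio groups and sits on C2, a methylene carbon. Next to C2 stands the ketone carbon C8, which bears a methyl group and the carbonyl oxygen O4. The step as drawn is `CS[B:6](SC)[CH2:2][C:8](C)=[O:4]>>CS[B:6](SC)[O:4][C:8](C)=[CH2:2]`. As drawn, from left to right, this step is a 1,3-shift of boron from carbon to oxygen in an alpha-boryl ketone. Boron holds three bonds in the reactant: two to sulfur and one to C2. In the product it holds two to sulfur and one to O4, and C8 still bears its methyl group. B6-O4 forms. B6-C2 breaks. C8-O4 drops to a single bond and C2-C8 rises to a double bond.

From the structures one would expect the empty p orbital on boron to draw in a lone pair of O4. The forecaster reasoned that the two methylthio groups would leave B6 a decent Lewis acid. The forecaster argued that a boron-oxygen bond should be much stronger than the boron-carbon bond lost, so the step should run strongly downhill. That energy gain should pull the transition state toward the reactant side and make it early. The forecaster expected B6-O4 to change earlier along the path, with B6-C2 following. The oxygen lone pair could reach boron at long range, and the forecaster thought that B6-C2 would loosen only once the enolate pi system began to take over at C2. The forecaster reasoned that a favourable energy balance and a Lewis acid and base held in one molecule would lower the barrier. The forecaster assumed a single saddle with no intermediate, so the path should run as one stage.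

Now to the calculation, where barriers are counted from the minimum at the reactant end of the path; unless something else is named they are given in electronic energy, in the gas phase, at B3LYP-D3(BJ)/def2-SVP. Bond orders are Wiberg bond orders in the IAO basis and charges are IAO charges. For B6 and its two partners O4 and C2, at 3% of the stretch of the path in which the bonds change the electronic energy at B3LYP-D3(BJ)/def2-SVP in the gas phase is 16.2 kcal/mol above the minimum at the reactant end of the path, with B6-O4 at 2.26 Å (bond order 0.13), B6-C2 at 1.61 Å (0.93).

Where does the transition state lie? The transition state comes at 47% of the stretch of the path in which the bonds change. The blind forecast that the transition state would be early does not hold: judged by how far the bond changes have come at the transition state, 54% on average (under 40% early, over 60% late), the transition state is central; the per cent of the stretch says where it lies on the way, which is another measure.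

How high is the climb? The calculation gives a 24.3 kcal/mol barrier in electronic energy above the minimum at the reactant end of the path at ωB97M-V/def2-TZVP//B3LYP-D3(BJ)/def2-SVP in the gas phase, beside a 27.7 kcal/mol barrier in electronic energy above the minimum at the reactant end of the path at B3LYP-D3(BJ)/def2-SVP in the gas phase. The blind forecast of 18.0 kcal/mol for the barrier in electronic energy above the minimum at the reactant end of the path at B3LYP-D3(BJ)/def2-SVP in the gas phase was 9.7 kcal/mol too low.

Do the two boron bonds change together or one after the other? B6-O4 is half changed at 36% of the stretch of the path in which the bonds change, and B6-C2 is half changed at 50% of that stretch. At the transition state, B6-O4 is further along than B6-C2. On the sequence, the blind forecast that B6-O4 would change before B6-C2 along the path has the numbers leaning in its favour: they put B6-O4 ahead, though not by enough on every measure for a firm call. The forecast that the path would run in one stage holds: the path has a single stage.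

Look again at B6-O4 and B6-C2: at 74% of the stretch of the path in which the bonds change the electronic energy at B3LYP-D3(BJ)/def2-SVP in the gas phase is 14.5 kcal/mol above the minimum at the reactant end of the path, with B6-O4 at 1.41 Å (bond order 0.98), B6-C2 at 2.39 Å (0.10). The point at 74% of that stretch is not the path's end: its energy stands 21.9 kcal/mol above the minimum at the product end of the path. Overall the step has a reaction energy in electronic energy between the minima at the two ends of the path at B3LYP-D3(BJ)/def2-SVP in the gas phase that comes to -7.4 kcal/mol.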